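Bonds to account for in this step, as drawn: `C1[C@@H]([C@@]2([C@]3(C)CC[C@H]4C(C)(C)[C@H](CC[C@@]4([C@H]3C1)C)O)Oc1c(C2)c(O)c([c:3]c1C=O)OC[CH:8]=[CH2:5])O>>c12c(c3OC[C@@H:8]([c:3]3c(c2O[C@]2(C1)[C@@]1(C)[C@H](CC[C@@H]2O)[C@]2(C)[C@H](C(C)([C@H](CC2)O)C)CC1)C=O)[CH2:5])O`. C8-C3 forms. C5-C8 turns into a single bond. No bond is drawn as breaking. The drawing shows an attack of an aryl radical on an allyl group that closes a five-membered ring.

Note to self, read the neighbours carefully. C3 is the ring carbon with the unpaired electron, and it carries no hydrogen. One ring neighbour of C3 bears the oxygen of the allyl group, and the other bears the aldehyde group. The next ring carbon past that oxygen-bearing one has a hydroxyl group. The oxygen is tied through a methylene group to C8, so the new bond closes a ring that contains the oxygen. C8 carries one hydrogen and the double bond to C5, the terminal methylene carbon. In the product, C8 is a ring carbon bearing C5, and the unpaired electron sits on C5.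

Open questions. How far apart are C8 and C3 at the transition state? Has C5-C8 stretched there? How high does the barrier lie, and where does the step come out?

The transition state has C8-C3 measuring 2.44 Å in the transition state and C5-C8 measuring 1.33 Å in the transition state. The reactant side shows a C5-C8 length of 1.33 Å at the reactant end. The product has a C8-C3 distance of 1.52 Å at the product end and C5-C8 measuring 1.49 Å at the path's product end.

Energies from here on: barriers start from the path's first minimum, in gas-phase electronic energy. Behind both energies and geometries stands OrbMol v2 (a neural network potential). The computation gives a barrier of 1.6 kcal/mol. For the whole step it has a -34.3 kcal/mol reaction energy, from the first minimum to the last. A single starting conformer underlies the barrier. The potential mimics ωB97M-V/def2-TZVPD.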